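Both reactions as drawn unite a diene with the same vinyl ketone, `[CH2:8]=[CH:2]C(=O)C(F)(F)F`, whose carbon C2 bears the acyl group with its trifluoromethyl end. The dienes are `[CH2:9]=[CH:1]/[CH:7]=[CH:6]/C` and `[CH2:9]=[CH:1]/[CH:7]=[CH:6]/C#N`, which give the methyl member and the cyano member, alike in every atom except the group on C6. C6 is itself a reacting atom: C6-C8 forms in the same step as C9-C2, and a ring of six atoms closes. In that ring C1-C7 rises to a double bond, and C9-C1, C7-C6 and C2-C8 drop to single bonds. The varied group therefore sits directly on an atom that gains a bond. The path in both members is exo, with the ketone's carbonyl group s-cis to the reacting double bond C2-C8.

The forecaster reasoned that the trifluoromethyl ketone would make the dienophile strongly electron-deficient, with the diene donating electron density. It reasoned that a methyl group on C6 would raise the filled orbital of the diene and improve the match between the partners. The forecaster thought that a cyano group would lower that orbital and pull the partners further apart in energy. The forecaster expected the methyl member to have the lower barrier, and it guessed a size for the gap between the two members.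

Barriers are counted from the separated molecules; unless something else is named they are given in electronic energy, in the gas phase, at ωB97M-V/def2-TZVP//B3LYP-D3(BJ)/def2-SVP. On the order of the two members: the blind forecast that the methyl member would have the lower barrier holds: the barrier in electronic energy above the separated molecules at ωB97M-V/def2-TZVP//B3LYP-D3(BJ)/def2-SVP in the gas phase for the cyano member, 16.5 kcal/mol, is higher than that for the methyl member, 14.5 kcal/mol. The blind forecast of 3.0 kcal/mol for the gap by which the methyl member would lie below the other, both barriers taken in electronic energy above the separated molecules at ωB97M-V/def2-TZVP//B3LYP-D3(BJ)/def2-SVP in the gas phase, came out 1.0 kcal/mol too large, which counts as a hit. In the calculation, the barrier in electronic energy above the separated molecules at ωB97M-V/def2-TZVP//B3LYP-D3(BJ)/def2-SVP in the gas phase of the cyano member lies 2.0 kcal/mol above that of the methyl member.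

Each transition state can now be read bond by bond. The bond to ask about next is C6-C8, on the atom that carries the varied group. In the optimised structures, C6-C8 at the transition state of the methyl member, 2.05 Å, is shorter than that bond at the transition state of the cyano member, 2.12 Å. The other forming bond, C9-C2, joins the unsubstituted diene end to the carbon with the acyl group, and here C9-C2 at the transition state of the methyl member, 2.53 Å, is longer than that bond at the transition state of the cyano member, 2.39 Å. Read within one member at a time, C9-C2 at the transition state of the methyl member, 2.53 Å, is longer than C6-C8, 2.05 Å, and C9-C2 at the transition state of the cyano member, 2.39 Å, is longer than C6-C8, 2.12 Å.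

By bond order is meant the Wiberg bond order in the IAO basis, at B3LYP-D3(BJ)/def2-SVP. C6-C8 is further along than C9-C2 at the transition state of the methyl member. Over the two bonds, the mean share of their change in bond order that the two forming bonds have made at the transition state of the methyl member, 35%, and that at the transition state of the cyano member, 36%, are about the same. The transition state is early in both members. How evenly the two bonds change is a separate matter: the synchronicity at the transition state of the cyano member, 0.82, is larger than that at the transition state of the methyl member, 0.68.

For the finished ring, the reaction energy in electronic energy between the separate, relaxed molecules of the two sides at ωB97M-V/def2-TZVP//B3LYP-D3(BJ)/def2-SVP in the gas phase for the methyl member, -45.3 kcal/mol, is lower than that for the cyano member, -43.7 kcal/mol. The barriers can also be read from the method used for the geometries. The barrier in electronic energy above the separated molecules at B3LYP-D3(BJ)/def2-SVP in the gas phase for the cyano member, 10.0 kcal/mol, is higher than that for the methyl member, 7.1 kcal/mol.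

Does the C6-C8 distance go along with the barrier here?

In this pair the lower barrier in electronic energy above the separated molecules at ωB97M-V/def2-TZVP//B3LYP-D3(BJ)/def2-SVP in the gas phase goes with the shorter C6-C8 distance at the transition state.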